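Bonds made and broken in `C[C:7](C(=[OH+])[C:6](Cl)=[CH2:5])=[CH2:9]>>C[C+:7]1C(O)=[C:6](Cl)[CH2:5][CH2:9]1`: C9-C5 forms, and no bond drawn breaks outright. C9-C7 drops to a single bond. C6-C5 drops to a single bond. The bond from C6 to the carbon that bears the oxygen rises to a double bond, and the carbon-oxygen bond drops to a single bond. The rest of the change in the drawing concerns the charge: on the left the plus charge stands on the protonated oxygen, on the right it stands on C7, and the oxygen has become a hydroxyl group. C9 and C5 are both methylene ends, each with two hydrogens, and each ends up in the ring as a plain methylene link. C7 carries the methyl group, C6 carries the chlorine, and the carbon that bears the oxygen sits between C7 and C6. The reactant `C=C(C)C(=[OH+])C(=C)Cl` has no ring at all. Counting round the product `C[C+]1CCC(Cl)=C1O` gives a five-membered ring.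

The step drawn here, read from left to right, is a Nazarov cyclisation.

The bond orders are of Wiberg's kind, in the IAO basis and the charges are IAO charges, at B3LYP-D3(BJ)/def2-SVP.

Open points for this step. How long is the new bond at the saddle point, and how far has it come? What has happened by then to the two double bonds at its ends? The two methylene ends sit in different surroundings, with the methyl group on one side and the chlorine on the other: does that show up as a difference in charge between them? Where on the path does the saddle point lie, and is there an intermediate on the way? How high is the barrier, does a continuum medium move it, and where does the step end?

The optimised saddle point has C9-C5 measuring 2.25 Å at the transition state, against C9-C5 measuring 1.54 Å at the product end of the path. The same structure has C9-C5 with a bond order of 0.37 at the transition state, and C9-C5 has made 35% of its change in bond order. For the two double bonds, the calculation has C9-C7 with a bond order of 1.45 and C6-C5 with a bond order of 1.44.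

Now the charges on the two methylene ends. The reactant has C9 with a charge of -0.17 e at the reactant end of the path and C5 with a charge of -0.17 e. The saddle point has C9 with a charge of -0.18 e at the transition state and C5 with a charge of -0.18 e.

On the place along the path, the saddle point is early, and the path has a single stage.

Now the energy. The level is ωB97M-V/def2-TZVP//B3LYP-D3(BJ)/def2-SVP in the gas phase and the energies are given in free energy (harmonic, 1 M), unless something else is named; a barrier is counted from the minimum at the reactant end of the path. The climb comes out as a barrier in free energy (harmonic, 1 M) above the minimum at the reactant end of the path at ωB97M-V/def2-TZVP//B3LYP-D3(BJ)/def2-SVP in the gas phase that comes to 13.3 kcal/mol.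

Then the continuum models. Going from the gas phase to the SMD (solvation model based on density) continuum model of acetonitrile at B3LYP-D3(BJ)/def2-SVP, in electronic energy, lowers the barrier, counted from the reactant at its lowest located minimum, by 1.8 kcal/mol. Going from the gas phase to a conductor-like polarizable continuum model of acetonitrile at B3LYP-D3(BJ)/def2-SVP, in electronic energy, moves the barrier, counted from the reactant at its lowest located minimum, by 0.7 kcal/mol, which counts as about the same.

The step ends in the ring with a reaction energy of -22.3 kcal/mol in free energy (harmonic, 1 M) between the minima at the two ends of the path at ωB97M-V/def2-TZVP//B3LYP-D3(BJ)/def2-SVP in the gas phase.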